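Start with what the forecaster could see, and what it could not. It had the two drawn structures, the list of bonds that change, and the method; it had no number from the calculation. You have the same view of the structures, so look with me. The reactant is `C/[CH:7]=[N:8]\[NH:2][CH2:3][C:5](=O)O` and the product is `C[C@H:7](/[N:8]=[NH+:2]/[CH2-:3])[C:5](=O)O`. The carboxyl carbon C5 sits on C3 in the reactant and on C7 in the product. C3-C5 breaks and C5-C7 forms. Between C3 and C7 lie N2 and N8, so the reacting atoms close a ring of five atoms at the transition state. In the drawn product C3 carries a formal negative charge and N2 a formal positive one.

What did the forecaster make of this? The forecaster reasoned that a neutral molecule would turn into a charge-separated one with nothing around it to steady the charges. It expected the product to lie high and the barrier to stand above it. The forecaster pictured the carboxyl group sliding across the chain, so that both partial bonds should be long. It reasoned that a high-lying product should give a late transition state. The breaking bond was expected to be stretched already, and the forming bond was expected to be a little longer still.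

Now the geometry of the saddle point, bond by bond. How long is the new bond there? The optimised structure has C5-C7 measuring 2.20 Å at the transition state, against C5-C7 measuring 1.53 Å at the product end of the path. The blind forecast of 2.15 Å for C5-C7 at the transition state is 0.05 Å shorter than the calculated value and counts as a hit. And the bond that is given up? It starts as C3-C5 measuring 1.53 Å at the reactant end of the path, and the saddle point shows C3-C5 measuring 2.50 Å at the transition state. On this second distance, the forecast of 2.05 Å for C3-C5 is 0.45 Å shorter than the calculated value.

How far along are the two bonds in electronic terms? A word on terms: by bond order is meant the Wiberg bond order in the IAO basis, by charge the IAO charge, at B3LYP-D3(BJ)/def2-SVP. At the saddle point you find C5-C7 with a bond order of 0.37 at the transition state and C3-C5 with a bond order of 0.28. Counted as progress, C5-C7 has made 39% of its change in bond order, while C3-C5 has made 71% of its change in bond order. Then the mean: on average the two forming and breaking bonds stand at 55% of their change in bond order. As for where the saddle point lies on the path, the blind forecast that the transition state would be late does not hold: the saddle point is central.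

That leaves the height of the climb. The convention is this: what follows is electronic energy at ωB97M-V/def2-TZVP on geometries from B3LYP-D3(BJ)/def2-SVP in the gas phase wherever nothing else is named, with each barrier counted from the minimum at the reactant end of the path. The product end comes with a reaction energy of 27.3 kcal/mol in electronic energy between the minima at the two ends of the path at ωB97M-V/def2-TZVP//B3LYP-D3(BJ)/def2-SVP in the gas phase. For the migration itself the calculation finds an 84.4 kcal/mol barrier in electronic energy above the minimum at the reactant end of the path at ωB97M-V/def2-TZVP//B3LYP-D3(BJ)/def2-SVP in the gas phase. Set against that number, the blind forecast of 55.0 kcal/mol for the barrier in electronic energy above the minimum at the reactant end of the path at ωB97M-V/def2-TZVP//B3LYP-D3(BJ)/def2-SVP in the gas phase lies 29.4 kcal/mol under the calculated value.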